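`FC(c1cc(C(c2c(OC[CH:5]=[CH2:8])[c:3]c(Cl)c(Cl)c2)=O)[nH]n1)(F)F`

The bonds at issue are C8-C3 and C8-C5 in the reaction `FC(c1cc(C(c2c(OC[CH:5]=[CH2:8])[c:3]c(Cl)c(Cl)c2)=O)[nH]n1)(F)F>>[CH:5]1[CH2:8][c:3]2c(c(cc(c2Cl)Cl)C(=O)c2[nH]nc(C(F)(F)F)c2)OC1`. C8-C3 forms between the terminal methylene carbon C8 and the ring carbon C3. C8-C5 turns into a single bond. The drawing shows no bond that breaks. The step is a closure of a six-membered ring by an aryl radical at an allyl group. C3 is drawn without hydrogen and carries the unpaired electron in the reactant. Its neighbours on the benzene ring are a carbon bearing chlorine and the carbon bearing the ether oxygen. That oxygen links through a methylene group to C5, and C5 is joined to C8. The ketone carbon, which carries the pyrazole ring with its trifluoromethyl group, stands on the ring carbon next to the oxygen-bearing one. The ring closed in the product has six members. C5 carries the unpaired electron there. How far apart are C8 and C3 in the transition state, and how far has C8-C5 stretched there? What is the barrier, and where does the step finish? The double bond as drawn shows C8-C5 of length 1.32 Å at the start of the path. The two bonds in question appear as C8-C3 at 2.36 Å at the transition state and C8-C5 at 1.34 Å in the transition state. The closed ring has C8-C3 measuring 1.51 Å at the path's end and C8-C5 at 1.48 Å in the path's last minimum. The neural network potential OrbMol v2 yielded the energies and coordinates. For the energies, the scale is gas-phase free energy (low modes after Grimme, 298 K, 1 atm), from the minimum on the reactant side. The climb comes out as a barrier that comes to 4.6 kcal/mol. The step as a whole has a reaction energy of -40.5 kcal/mol from one end of the path to the other. The path was traced from one initial conformer. The potential was built to copy ωB97M-V/def2-TZVPD.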